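In the cation `[CH2:2]=[C:8]([C:3](=[OH+])[C:4](=[CH2:6])C(F)(F)F)C(C)(C)C`, the carbon C3 carries an oxygen that bears a hydrogen and the formal positive charge, and C3 stands between two substituted alkene units. On one side C3 is joined to C8, which carries a tert-butyl group and is double-bonded to the methylene carbon C2. On the other side C3 is joined to C4, which carries a trifluoromethyl group and is double-bonded to the methylene carbon C6. The step as drawn is `CC(C)(C)[C:8](=[CH2:2])[C:3](=[OH+])[C:4](C(F)(F)F)=[CH2:6]>>CC(C)(C)[C+:8]1[CH2:2][CH2:6][C:4](C(F)(F)F)=[C:3]1O`.

The step drawn here, read from left to right, is a Nazarov cyclisation.

One bond forms, C2-C6, and it joins the two methylene ends. The ring drawn in the product has five members. In the drawing, C2-C8 drops to a single bond, C4-C6 drops to a single bond, the bond from C3 to oxygen drops to a single bond, and C3-C4 rises to a double bond. The formal positive charge stands on C8 in the product, and the oxygen remains on C3 as a hydroxyl group.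

This leaves several questions open. How far apart are the two methylene ends at the transition state, and how much of the new bond exists there? What has happened to the bonds around it? Does the charge on either methylene carbon change as they meet? How high is the climb, and where does the step end?

By bond order is meant the Wiberg bond order in the IAO basis, by charge the IAO charge, at B3LYP-D3(BJ)/def2-SVP. The optimised saddle point has a C2-C6 distance of 2.18 Å at the transition state, set against a C2-C6 distance of 1.53 Å at the product end of the path. Its bond orders include C2-C6 with a bond order of 0.39 at the transition state. In terms of progress, C2-C6 stands at 36% of its change in bond order. Along the carbon chain, the same structure has C2-C8 with a bond order of 1.45, C4-C6 with a bond order of 1.44 and C3-C4 with a bond order of 1.32.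

For the methylene end on the tert-butyl side, the calculation has a charge of -0.17 e on C2 at the reactant end of the path and a charge of -0.19 e on C2 at the transition state. At the other end stand a charge of -0.14 e on C6 at the reactant end of the path and a charge of -0.16 e on C6 at the transition state.

As for its place between reactant and product, this is an early transition state, and the path has a single stage.

Energies come last. What follows is electronic energy at ωB97M-V/def2-TZVP on geometries from B3LYP-D3(BJ)/def2-SVP in the gas phase wherever nothing else is named, with each barrier counted from the reactant at its lowest located minimum. The climb comes out as a barrier of 14.2 kcal/mol in electronic energy above the reactant at its lowest located minimum at ωB97M-V/def2-TZVP//B3LYP-D3(BJ)/def2-SVP in the gas phase. The step ends with a reaction energy of -16.9 kcal/mol in electronic energy between the separate, relaxed molecules of the two sides at ωB97M-V/def2-TZVP//B3LYP-D3(BJ)/def2-SVP in the gas phase.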